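`C[C:9]1=[CH:3][CH2:4][S:10](=O)(=O)[CH2:2][CH:7]=[C:5]1c1ccoc1`

The bonds that have to be broken are C4-S10 and C2-S10, in this reaction as drawn: `C[C:9]1=[CH:3][CH2:4][S:10](=O)(=O)[CH2:2][CH:7]=[C:5]1c1ccoc1>>C/[C:9]([CH:3]=[CH2:4])=[C:5](\c1ccoc1)[CH:7]=[CH2:2].O=[S:10]=O`. As drawn, from left to right, this step is a cheletropic loss of sulfur dioxide from a 2,7-dihydrothiepine 1,1-dioxide to a hexa-1,3,5-triene whose middle double bond is cis along the chain. In the triene that forms, the chain runs cis through the middle double bond, so the two other groups on that bond, one of them a methyl group, stand cis to each other; whether the bond is labelled E or Z depends only on the priority ranks of its groups. For anyone holding the sulfone `C[C:9]1=[CH:3][CH2:4][S:10](=O)(=O)[CH2:2][CH:7]=[C:5]1c1ccoc1`, the ring runs S10, C4, C3, C9, C5, C7, C2 and back to S10: seven atoms, six of them carbon. S10 carries two oxygens, and its two neighbours in the ring, C4 and C2, are methylene carbons. The ring has two double bonds, one between C3 and C9 and one between C5 and C7, and the single bond C9-C5 joins these two units. C3 and C7 each bear one hydrogen. C9 bears a methyl group. C5 bears a furan ring, attached through a carbon that is one atom removed from the furan oxygen. Both bonds that break end at sulfur, and S10 departs with its two oxygens as `O=S=O`. The drawing makes no bond between atoms that stood apart. Between carbons already bonded to each other, C4-C3, C9-C5 and C7-C2 each rises to a double bond, while C3-C9 and C5-C7 each drops to a single bond. The ring has opened to the chain `[CH2:4]=[CH:3]/[C:9](C)=[C:5](\[CH:7]=[CH2:2])c1ccoc1`, with C4 and C2 as its two methylene ends. Gas phase, electronic energies, barriers from the reactant at its lowest located minimum; the geometries come from B3LYP-D3(BJ)/def2-SVP. This step's barrier reads 22.2 kcal/mol at B3LYP-D3(BJ)/def2-SVP and 27.2 kcal/mol at B3LYP-D3(BJ)/def2-TZVP, a move by +5.0 kcal/mol. Over 109 steps of the class, computed alike, that change has a median of +4.9 kcal/mol; its middle eight tenths run from +4.3 kcal/mol to +5.3 kcal/mol: this step lies inside that span. What carries over to a next step computed alike is the barrier at B3LYP-D3(BJ)/def2-SVP plus the class's median, with an allowance of 0.6 kcal/mol, as an estimate of the barrier at B3LYP-D3(BJ)/def2-TZVP: eight of ten or more of the counted steps lay inside. Left as it stands, this step's 22.2 kcal/mol at B3LYP-D3(BJ)/def2-SVP lies 5.0 kcal/mol from its barrier at B3LYP-D3(BJ)/def2-TZVP; the sum with the median, 27.1 kcal/mol, is 0.1 kcal/mol off, within the allowance. This step is one of the 109 steps counted. On the same geometries the more reliable ωB97M-V/def2-TZVP gives this step a barrier of 39.5 kcal/mol.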